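`CC[C:8](C(=O)OC)=[N+:5]=[N-:1].N#C[C:3](C#N)=[CH2:2]>>CC[C@:8]1(C(=O)OC)[N:5]=[N:1][CH2:2][C:3]1(C#N)C#N`

`COC(=O)[C:8](S(C)(=O)=O)=[N+:5]=[N-:1].N#C[C:3](C#N)=[CH2:2]>>COC(=O)[C@@:8]1(S(C)(=O)=O)[N:5]=[N:1][CH2:2][C:3]1(C#N)C#N`

Read from left to right, both reactions drawn here are of one class: each is a 1,3-dipolar cycloaddition of a diazo compound to an alkene.

The alkene is the same in the ethyl member and the methylsulfonyl member: a methylene carbon, C2, doubly bonded to C3, which carries two cyano groups. Each diazo compound carries a methyl ester group on its diazo carbon, C8, and its chain of C8, N5 and N1 is drawn with a positive formal charge on N5 and a negative one on N1. Two bonds form in each reaction: C8-C3 joins the diazo carbon to the alkene carbon that bears the cyano groups, and N1-C2 joins the terminal nitrogen to the methylene end. Neither drawing shows a bond that breaks. C8-N5 drops to a single bond, and C3-C2 drops to a single bond. N5-N1 is drawn double on both sides of the arrow, and the products carry no formal charges.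

The one group that is changed stands on C8: an ethyl group in the ethyl member, and a methylsulfonyl group, bound through sulfur, in the methylsulfonyl member. It therefore sits directly on a reacting atom, one that gains a bond. Each product is a ring of five atoms, running C8, N5, N1, C2, C3. In that ring, C8 bears the methyl ester group and the changed group, and C3 bears both cyano groups.

The kind of energy and the level stay the same throughout: electronic energy, at B3LYP-D3(BJ)/def2-SVP; the zero of both barriers is the separated molecules; no structure is optimised anew in the solvent model: the geometries are the gas-phase ones; two barriers that lie 1.0 kcal/mol or less apart count as too close to call.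

The ethyl member comes to a barrier of 5.5 kcal/mol in the gas phase, the methylsulfonyl member to one of 11.3 kcal/mol; the gap is 5.8 kcal/mol, and the lower barrier is the ethyl member's.

In a conductor-like polarizable continuum model of toluene one finds a barrier of 6.0 kcal/mol for the ethyl member and of 13.5 kcal/mol for the methylsulfonyl member; between the two lies a gap of 7.5 kcal/mol, the ethyl member being the lower.

Between the gas phase and the conductor-like model of toluene the two barriers move by +0.5 kcal/mol (the ethyl member) and +2.2 kcal/mol (the methylsulfonyl member); taken as the methylsulfonyl member's barrier less the ethyl member's, the gap is +5.8 kcal/mol in the gas phase and +7.5 kcal/mol in the conductor-like model of toluene, a move of 1.7 kcal/mol.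

Among 123 counted pairs that 142 reactions of the class form, 0.5 kcal/mol is the median size of a barrier's move and 0.3 kcal/mol that of a gap's; eight of ten gaps move by 0.6 kcal/mol or less; where the gap is called in the gas phase, in 102 pairs, the order holds in the conductor-like model of toluene in 101, turns in none and is too close to call in 1; this pair is one of those counted.

For a further pair of this class, take the gap in the gas phase as the estimate of the gap in the conductor-like model of toluene, usually to within 0.6 kcal/mol; a barrier by itself moves by 0.5 kcal/mol in the median, more than a gap (0.3 kcal/mol) but less than twice as far; these numbers leave aside how near the continuum model comes to the truth.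

This pair's own move of the gap, 1.7 kcal/mol, lies beyond the 0.6 kcal/mol that covers eight cases of ten; the order of the two holds, with the ethyl member the lower in the gas phase as in the conductor-like model of toluene.

How often such an estimate holds was counted on some computed cases of the class; for further cases it may hold less often.

Outside that comparison, on the same geometries, the more reliable ωB97M-V/def2-TZVP gives gas-phase barriers of 9.8 kcal/mol for the ethyl member and 19.7 kcal/mol for the methylsulfonyl member.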